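In `Clc1cccc([C:8]#[N+:1][O-:7])c1.CO[C:2]#[CH:6]>>CO[c:2]1[o:7][n:1][c:8](-c2cccc(Cl)c2)[cH:6]1`, the carbon C8 carries a phenyl ring with a chlorine in the meta position and is joined through N1 to the oxygen O7, with a positive formal charge on N1 and a negative one on O7. On the other partner, C2 carries a methoxy group through its oxygen, C6 carries one hydrogen, and a triple bond joins the two carbons. The step drawn here, read from left to right, is a 1,3-dipolar cycloaddition of a nitrile oxide to an alkyne. Two bonds form: C8-C6 joins the terminal carbon of the alkyne to the carbon that bears the aryl ring, and O7-C2 joins the oxygen of the dipole to the carbon that bears the methoxy group. The product as drawn holds a five-membered ring, in which C6 keeps its hydrogen and stands between the two substituted carbons, while O7 and N1 are neighbours. C8-N1 and C6-C2, drawn as triple bonds on the left, stand as ring bonds on the right.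

The saddle point and the minima on both sides were optimised at B3LYP-D3(BJ)/def2-SVP. At the saddle point the reacting atoms form a ring of five atoms. Every other level named here is a single point on those optimised structures. How high is the barrier at the level of the geometry? What does each other level give for it, and what for the reaction energy? By how much does each of those barriers differ from the first?

Unless something else is named, barriers are counted from the separated molecules and given in electronic energy, in the gas phase, at B3LYP-D3(BJ)/def2-SVP. For this step the calculation arrives at a barrier of 7.9 kcal/mol at B3LYP-D3(BJ)/def2-SVP in the gas phase, in electronic energy, above the separated molecules. Two of the other levels carry no dispersion term. Single points on the optimised structures yield a barrier of 11.3 kcal/mol at B3LYP/6-31G(d)//B3LYP-D3(BJ)/def2-SVP in the gas phase, in electronic energy, above the separated molecules. The next basis set brings a barrier of 13.5 kcal/mol at B3LYP/def2-SVP//B3LYP-D3(BJ)/def2-SVP in the gas phase, in electronic energy, above the separated molecules. With the dispersion term present again and another basis set, single points on the same geometries give a barrier of 10.4 kcal/mol at B3LYP-D3(BJ)/def2-TZVP//B3LYP-D3(BJ)/def2-SVP in the gas phase, in electronic energy, above the separated molecules.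

The reaction energy compares the two separate reactants with the ring of the product. At the level of the geometry, the step has a -91.1 kcal/mol reaction energy at B3LYP-D3(BJ)/def2-SVP in the gas phase, in electronic energy, between the separate, relaxed molecules of the two sides. The first single point yields a -90.0 kcal/mol reaction energy at B3LYP/6-31G(d)//B3LYP-D3(BJ)/def2-SVP in the gas phase, in electronic energy, between the separate, relaxed molecules of the two sides. The second brings a -85.7 kcal/mol reaction energy at B3LYP/def2-SVP//B3LYP-D3(BJ)/def2-SVP in the gas phase, in electronic energy, between the separate, relaxed molecules of the two sides. The third gives a -85.2 kcal/mol reaction energy at B3LYP-D3(BJ)/def2-TZVP//B3LYP-D3(BJ)/def2-SVP in the gas phase, in electronic energy, between the separate, relaxed molecules of the two sides.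

The barriers can now be set against the level of the geometry, in the same order of levels. For the first single point, with B3LYP-D3(BJ)/def2-SVP as the reference, B3LYP/6-31G(d)//B3LYP-D3(BJ)/def2-SVP gives a barrier, counted from the separated molecules, that is 3.4 kcal/mol higher, in electronic energy in the gas phase. The dispersion term has its own entry at the next basis set: at B3LYP-D3(BJ)/def2-SVP, in electronic energy, the D3(BJ) dispersion term lowers the barrier, counted from the separated molecules, by 5.6 kcal/mol. For the third single point, with B3LYP-D3(BJ)/def2-SVP as the reference, B3LYP-D3(BJ)/def2-TZVP//B3LYP-D3(BJ)/def2-SVP gives a barrier, counted from the separated molecules, that is 2.5 kcal/mol higher, in electronic energy in the gas phase.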